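`O=C[C:8]([CH:9]=[CH2:6])=[CH2:2].C1CC1[CH:5]=[S:4]>>O=C[C:8]1=[CH:9][CH2:6][S:4][C@@H:5](C2CC2)[CH2:2]1`

`O=C[C:8]([CH:9]=[CH2:6])=[CH2:2].c1ccc([CH:5]=[S:4])cc1>>O=C[C:8]1=[CH:9][CH2:6][S:4][C@@H:5](c2ccccc2)[CH2:2]1`

The two reactions drawn here belong to one class: read from left to right, each is a hetero-Diels-Alder reaction of a diene with a thiocarbonyl compound.

One swap separates the two: the cyclopropyl member has a cyclopropyl ring on C5 of the thiocarbonyl partner, and the phenyl member has a phenyl ring there. Everything else in the two drawings is the same. The diene is one molecule for both, a four-carbon chain running C2, C8, C9, C6, with double bonds C2-C8 and C9-C6 and a formyl group on C8. Its partner has S4 double-bonded to C5, and C5 also bears one hydrogen and the varied group. Note to self on the bonds, same for both members: C2-C5 forms and C6-S4 forms, and no bond breaks outright. C5-S4 drops to a single bond, C2-C8 and C9-C6 each drop to a single bond, and C8-C9 rises to a double bond. Placement of the varied group: directly on C5, a reacting atom, which gains the new bond to C2. Each product is a six-membered ring holding one sulfur, running C8, C9, C6, S4, C5, C2. The formyl group stays on C8, at the ring double bond C8-C9. C5 now sits between S4 and C2, and it carries the cyclopropyl ring in the cyclopropyl member's product and the phenyl ring in the phenyl member's.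

The two barriers have the same kind of zero: the separated molecules; two barriers that lie 1.0 kcal/mol or less apart count as too close to call; the numbers compared are electronic energies in the gas phase; each structure is the one optimised at B3LYP-D3(BJ)/def2-SVP, whatever the level of its energy. Each member's transition state is the exo one; the endo paths are not compared here. The cyclopropyl member comes to a barrier of 14.0 kcal/mol at B3LYP/def2-SVP, the phenyl member to one of 12.8 kcal/mol; the gap is 1.2 kcal/mol, and the lower barrier is the phenyl member's. At B3LYP-D3(BJ)/def2-SVP one finds a barrier of 4.7 kcal/mol for the cyclopropyl member and of 2.7 kcal/mol for the phenyl member; the gap is 2.0 kcal/mol, and the lower barrier is the phenyl member's. The barriers move by -9.3 kcal/mol for the cyclopropyl member and by -10.1 kcal/mol for the phenyl member between B3LYP/def2-SVP and B3LYP-D3(BJ)/def2-SVP; the gap, the phenyl member's barrier less the cyclopropyl member's, goes from -1.2 kcal/mol to -2.0 kcal/mol: a move of 0.8 kcal/mol. Among 80 counted pairs that 107 reactions of the class form, barriers move by 11.7 kcal/mol in the median, gaps by 0.5 kcal/mol, each taken without its sign; in eight of ten pairs the gap moves by 1.2 kcal/mol at most; taken over the 46 pairs whose gap is called at B3LYP/def2-SVP: the same order at B3LYP-D3(BJ)/def2-SVP in 38, the other order in 1, too close to call in 7; this pair is one of those counted. For a further pair of this class, the estimate of the gap at B3LYP-D3(BJ)/def2-SVP is the gap at B3LYP/def2-SVP, to within 1.2 kcal/mol in eight cases of ten; a single barrier is another matter: its median move, 11.7 kcal/mol, is at least twice the gap's, 0.5 kcal/mol; how true either level is lies outside these numbers. Worked on this pair: a move of 0.8 kcal/mol, within the allowance of 1.2 kcal/mol; the pair's order holds: the phenyl member has the lower barrier at B3LYP/def2-SVP and at B3LYP-D3(BJ)/def2-SVP.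

How often such an estimate holds was counted on some computed cases of the class; for further cases it may hold less often.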